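Let us put the two azides side by side on the board. `C[Si](C)(C)C[N:9]=[N+:5]=[N-:3]` and `CC(C)(C)[N:9]=[N+:5]=[N-:3]` each meet the same partner, `C[C:2]#[C:1]Br`, in which C1 carries the bromine and C2 carries a methyl group. In both azides N9 is the nitrogen with the varied group, and N3 is the terminal nitrogen at the other end. N9-C2 and N3-C1 form, and the product is a five-membered ring. The one change sits directly on an atom that gains a bond. In the tert-butyl member, a carbon bearing three methyl groups is bonded straight to N9. In the (trimethylsilyl)methyl member, a methylene stands on N9, and the silicon with its three methyl groups is bonded to that methylene.

From these structures the forecaster reasoned that the three methyl groups of the tert-butyl group would stand in the way of C2 and its methyl group as they come in. It expected the methylene of the other member to keep the silicon and its methyl groups away from the forming bond. The forecaster also reasoned that the (trimethylsilyl)methyl group would be the stronger donor, and that N3 would then be the better nucleophile toward C1. The forecaster concluded that the (trimethylsilyl)methyl azide would have the lower barrier, and it guessed a figure for the gap.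

Unless something else is named, an energy here is an electronic energy at ωB97M-V/def2-TZVP on geometries from B3LYP-D3(BJ)/def2-SVP in the gas phase, and a barrier is counted from the separated molecules. The blind forecast that the (trimethylsilyl)methyl member would have the lower barrier holds: the barrier in electronic energy above the separated molecules at ωB97M-V/def2-TZVP//B3LYP-D3(BJ)/def2-SVP in the gas phase for the tert-butyl member, 22.8 kcal/mol, is higher than that for the (trimethylsilyl)methyl member, 20.7 kcal/mol. Now the size of the gap: the barrier in electronic energy above the separated molecules at ωB97M-V/def2-TZVP//B3LYP-D3(BJ)/def2-SVP in the gas phase of the (trimethylsilyl)methyl member lies 2.1 kcal/mol below that of the tert-butyl member. The blind forecast of 1.5 kcal/mol for the gap by which the (trimethylsilyl)methyl member would lie below the other, both barriers taken in electronic energy above the separated molecules at ωB97M-V/def2-TZVP//B3LYP-D3(BJ)/def2-SVP in the gas phase, came out 0.6 kcal/mol too small, which counts as a hit.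

We turn to each member's transition state, where the reacting atoms form a ring of five atoms. The bond orders are of Wiberg's kind, in the IAO basis, at B3LYP-D3(BJ)/def2-SVP. The varied group stands on N9. We ask about N9-C2, and then about N3-C1. The two members are about the same in the mean share of their change in bond order that the two forming bonds have made, the share of its change in bond order that N9-C2 has made and the share of its change in bond order that N3-C1 has made, all at the transition state. Within each member we compare the two bonds: at the transition state of the (trimethylsilyl)methyl member, N3-C1 and N9-C2 are about equally far along, and at the transition state of the tert-butyl member, N3-C1 and N9-C2 are about equally far along. How evenly do the bonds change across the pair? The synchronicity at the transition state of the tert-butyl member, 0.93, is smaller than that at the transition state of the (trimethylsilyl)methyl member, 0.99. And where on the path do the saddle points stand? The transition state is early in both members.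

Where does each step end? The reaction energy in electronic energy between the separate, relaxed molecules of the two sides at ωB97M-V/def2-TZVP//B3LYP-D3(BJ)/def2-SVP in the gas phase for the (trimethylsilyl)methyl member, -80.6 kcal/mol, is lower than that for the tert-butyl member, -74.9 kcal/mol. We close with the barriers once again: the barrier in electronic energy above the separated molecules at B3LYP-D3(BJ)/def2-SVP in the gas phase for the tert-butyl member, 17.6 kcal/mol, is higher than that for the (trimethylsilyl)methyl member, 15.2 kcal/mol.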